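Right, structures. I start with the fluoro member as drawn: `F/[CH:2]=[CH:9]/[CH:1]=[CH2:5].O=C1C=C(Br)C(=O)[CH:6]=[CH:7]1>>O=C1C=C(Br)C(=O)[C@@H:6]2[C@@H:2](F)[CH:9]=[CH:1][CH2:5][C@H:7]12`. A fluorine sits on C2, a terminal carbon of the diene. C5, the other terminus, is a bare methylene end. C2 is joined to C9, C9 to C1, and C1 to C5. On the dienophile, `O=C1[CH:7]=[CH:6]C(=O)C(Br)=C1`, C6 and C7 each carry one hydrogen, and each is bonded to a carbonyl carbon. The bromine stands on the ring's other carbon-carbon double bond, next to the carbonyl carbon that holds C6.

What has to happen? Two bonds form: C2-C6 and C5-C7. C7-C6 drops to a single bond, C5-C1 drops to a single bond, C9-C2 drops to a single bond, and C1-C9 rises to a double bond. The reacting atoms make a ring of six atoms at the transition state. The product of the fluoro member is `O=C1C(Br)=CC(=O)[C@H]2CC=C[C@H](F)[C@@H]12`.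

The dienophile stays the same from member to member. The group on C2 is what varies. The trifluoromethyl member brings `[CH2:5]=[CH:1]/[CH:9]=[CH:2]/C(F)(F)F`, the methyl member `[CH2:5]=[CH:1]/[CH:9]=[CH:2]/C`, the methoxy member `[CH2:5]=[CH:1]/[CH:9]=[CH:2]/OC`, and the bromo member `[CH2:5]=[CH:1]/[CH:9]=[CH:2]/Br`. I sort them by the atom bonded to C2. That atom is carbon in the trifluoromethyl and methyl members, oxygen in the methoxy member, and a halogen in the fluoro and bromo members. In all five the group stands directly on a carbon that gains a new bond.

What would one expect from the drawing alone? The forecaster reasoned that both carbonyl groups and the bromine would pull electron density from the dienophile's double bond. It reasoned that the barrier would depend mainly on how electron rich the diene would be. The forecaster judged that the methoxy group would be the strongest donor. Its oxygen lone pair should raise the diene's highest occupied orbital, but the forecaster was mistaken that it would concentrate density at C2: the terminus it enriches is the far one, C5. A methyl group should donate more weakly, and it should come next. Bromine should be a net deactivator, with polarizable lone pairs offsetting its inductive pull. Fluorine should pull harder and, the forecaster mistakenly thought, should give less back, which would put its barrier above that of the bromo member; in fact fluorine is a better π donor than bromine. The trifluoromethyl group should act as a pure acceptor with no donating capacity. The forecaster expected that the barriers would rise from methoxy through methyl, bromo and fluoro to trifluoromethyl.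

Before any energy, I fix my footing: the level is ωB97M-V/def2-TZVP//B3LYP-D3(BJ)/def2-SVP in the gas phase and the energies are given in electronic energy, unless something else is named; a barrier is counted from the separated molecules. The members are compared by their exo transition states, and the endo ones are left out.

The blind forecast that the barriers would rise in the order the methoxy member, the methyl member, the bromo member, the fluoro member and the trifluoromethyl member holds as far as the calculation tells them apart: in rising order of the barrier in electronic energy above the separated molecules at ωB97M-V/def2-TZVP//B3LYP-D3(BJ)/def2-SVP in the gas phase: the methyl member, 13.8 kcal/mol, and the methoxy member, 14.0 kcal/mol, about the same; the fluoro member, 16.5 kcal/mol, and the bromo member, 17.0 kcal/mol, about the same; the trifluoromethyl member, 19.5 kcal/mol.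

The five barriers cover a range of 5.7 kcal/mol between the lowest and the highest value of the barrier in electronic energy above the separated molecules at ωB97M-V/def2-TZVP//B3LYP-D3(BJ)/def2-SVP in the gas phase in the series.

What else moves from member to member? I take one quantity at a time. In rising order of the reaction energy in electronic energy between the separate, relaxed molecules of the two sides at ωB97M-V/def2-TZVP//B3LYP-D3(BJ)/def2-SVP in the gas phase: the bromo member, -46.4 kcal/mol, and the trifluoromethyl member, -45.9 kcal/mol, and the fluoro member, -45.5 kcal/mol, about the same; the methyl member, -44.0 kcal/mol; the methoxy member, -39.5 kcal/mol.

Does the reaction energy go along with the barrier here?

Among the five members, in every pair that differs in both, the lower barrier in electronic energy above the separated molecules at ωB97M-V/def2-TZVP//B3LYP-D3(BJ)/def2-SVP in the gas phase goes with the higher reaction energy between the separate, relaxed molecules of the two sides; in two further pairs the barrier differs though the reaction energy does not.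

Now the bonds themselves. I want a measure of how far each new bond has come, and here the bond orders are of Wiberg's kind, in the IAO basis, at B3LYP-D3(BJ)/def2-SVP.

C5-C7 forms at the methylene end, and I read its share member by member. C5-C7 has made 44% of its change in bond order at the transition state of the methyl member, and C5-C7 has made 47% of its change in bond order at the transition state of the methoxy member. Then the bromo member: C5-C7 has made 42% of its change in bond order at the transition state of the bromo member. C5-C7 has made 38% of its change in bond order at the transition state of the fluoro member, and C5-C7 has made 38% of its change in bond order at the transition state of the trifluoromethyl member.

Does the share of C5-C7 at the transition state go along with the barrier?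

Among the five members, in every pair that differs in both, the lower barrier in electronic energy above the separated molecules at ωB97M-V/def2-TZVP//B3LYP-D3(BJ)/def2-SVP in the gas phase goes with the larger share of its change in bond order that C5-C7 has made at the transition state; in four further pairs the barrier differs though that share does not.

Now C2-C6, the bond at the carbon that bears the group. C2-C6 has made 25% of its change in bond order at the transition state of the methoxy member, and C2-C6 has made 29% of its change in bond order at the transition state of the methyl member. The two halogens stand side by side: C2-C6 has made 30% of its change in bond order at the transition state of the fluoro member, and C2-C6 has made 30% of its change in bond order at the transition state of the bromo member. I add the last group, where C2-C6 has made 32% of its change in bond order at the transition state of the trifluoromethyl member.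

One member lets me set its two bonds against each other: at the transition state of the methoxy member, C2-C6 is less advanced than C5-C7.

How evenly do the two bonds change across the series? In rising order of the synchronicity at the transition state: the methoxy member, 0.69; the methyl member, 0.79, and the bromo member, 0.83, about the same; the fluoro member, 0.89, and the trifluoromethyl member, 0.92, about the same.

And where on the path do the five stand? In the calculation, the transition state is early in all five members.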